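`COC(=O)[C:7]1=[C:8](Cl)[O:5][C:10](=[O:4])[C:2]1=[O:9]`

Let us look at the ring as drawn. It has five atoms: C7, C8, O5, C10 and C2. The ester group sits on C7, and a chlorine sits on C8, next to the ring oxygen O5. C10 carries the carbonyl oxygen O4, and C2 carries the carbonyl oxygen O9. C10 is bonded to both O5 and C2, so this carbon stands between the two bonds we care about. We write the step on the board: `COC(=O)[C:7]1=[C:8](Cl)[O:5][C:10](=[O:4])[C:2]1=[O:9]>>COC(=O)[C:7]([C:8](Cl)=[O:5])=[C:2]=[O:9].[C-:10]#[O+:4]`. As drawn, from left to right, this step is a loss of carbon monoxide from a furan-2,3-dione to an alpha-oxoketene.

Reading the two sides, O5-C10 and C10-C2 break, and C10 leaves with O4 as carbon monoxide. In the same step, O5-C8 rises to a double bond, C2-C7 rises to a double bond, C10-O4 rises to a triple bond, and C7-C8 drops to a single bond. How high is the saddle point on the way there, and what value does each level of theory put on it? What reaction energy does each level give for the two sides?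

The saddle point and the minima on both sides are optimised at B3LYP-D3(BJ)/def2-SVP, and every other level is a single point on those geometries. For what comes next, energies are given in electronic energy at B3LYP-D3(BJ)/def2-SVP in the gas phase, unless something else is named, and a barrier is counted from the reactant at its lowest located minimum. Our starting value on the board is a barrier of 20.8 kcal/mol in electronic energy above the reactant at its lowest located minimum at B3LYP-D3(BJ)/def2-SVP in the gas phase.

We take the two levels that share a basis set. One of them puts down a barrier of 19.9 kcal/mol in electronic energy above the reactant at its lowest located minimum at B3LYP/6-31G(d)//B3LYP-D3(BJ)/def2-SVP in the gas phase. Its partner puts down a barrier of 22.7 kcal/mol in electronic energy above the reactant at its lowest located minimum at M06-2X/6-31G(d)//B3LYP-D3(BJ)/def2-SVP in the gas phase. Two levels with other basis sets remain. We write a barrier of 21.6 kcal/mol in electronic energy above the reactant at its lowest located minimum at ωB97X-D/6-311+G(d,p)//B3LYP-D3(BJ)/def2-SVP in the gas phase beside them. The remaining entry is a barrier of 21.1 kcal/mol in electronic energy above the reactant at its lowest located minimum at ωB97M-V/def2-TZVP//B3LYP-D3(BJ)/def2-SVP in the gas phase.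

Now the two sides of the equation, with carbon monoxide counted in. We start the new column with a reaction energy in electronic energy between the separate, relaxed molecules of the two sides at B3LYP-D3(BJ)/def2-SVP in the gas phase that comes to 6.5 kcal/mol. Below it goes a reaction energy in electronic energy between the separate, relaxed molecules of the two sides at B3LYP/6-31G(d)//B3LYP-D3(BJ)/def2-SVP in the gas phase that comes to 3.9 kcal/mol. Then we add a reaction energy in electronic energy between the separate, relaxed molecules of the two sides at M06-2X/6-31G(d)//B3LYP-D3(BJ)/def2-SVP in the gas phase that comes to 6.7 kcal/mol. The next line holds a reaction energy in electronic energy between the separate, relaxed molecules of the two sides at ωB97X-D/6-311+G(d,p)//B3LYP-D3(BJ)/def2-SVP in the gas phase that comes to 2.1 kcal/mol. The column closes with a reaction energy in electronic energy between the separate, relaxed molecules of the two sides at ωB97M-V/def2-TZVP//B3LYP-D3(BJ)/def2-SVP in the gas phase that comes to 1.7 kcal/mol.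

Back to the barrier, and we keep the same order of levels for the shifts. Going from B3LYP-D3(BJ)/def2-SVP to B3LYP/6-31G(d)//B3LYP-D3(BJ)/def2-SVP, in electronic energy in the gas phase, moves the barrier, counted from the reactant at its lowest located minimum, by 0.9 kcal/mol, which counts as about the same. Next, going from B3LYP-D3(BJ)/def2-SVP to M06-2X/6-31G(d)//B3LYP-D3(BJ)/def2-SVP, in electronic energy in the gas phase, raises the barrier, counted from the reactant at its lowest located minimum, by 1.9 kcal/mol. Then we turn to the two levels with other basis sets. Here, going from B3LYP-D3(BJ)/def2-SVP to ωB97X-D/6-311+G(d,p)//B3LYP-D3(BJ)/def2-SVP, in electronic energy in the gas phase, moves the barrier, counted from the reactant at its lowest located minimum, by 0.8 kcal/mol, which counts as about the same. And going from B3LYP-D3(BJ)/def2-SVP to ωB97M-V/def2-TZVP//B3LYP-D3(BJ)/def2-SVP, in electronic energy in the gas phase, moves the barrier, counted from the reactant at its lowest located minimum, by 0.3 kcal/mol, which counts as about the same.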